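How far does the barrier of this cycloaddition move between the two kinds of calculation, and what do I allow for on the next step of its class?

Let us read the drawing first, and the groups at its reacting atoms: `[CH:2]#[N+:1][CH2-:5].C[C:6]#[C:7]c1cc(F)cc(F)c1>>C[C:6]1=[C:7](c2cc(F)cc(F)c2)[CH2:5][N:1]=[CH:2]1`. The step drawn here, read from left to right, is a 1,3-dipolar cycloaddition of a nitrile ylide to an alkyne.

In the ylide, N1 carries the formal positive charge and is bonded to both carbons. C2 is a terminal carbon with one hydrogen, triply bonded to N1. C5 is a methylene end with the formal negative charge, singly bonded to N1. In the alkyne, the triple bond C6-C7 has a methyl group at C6 and an aryl ring at C7; that ring carries two fluorine atoms, each meta to the ring carbon bonded to C7. Two bonds form, C2-C6 and C5-C7, and C6-C7 is a double bond in the product. That product is a five-membered ring made up of N1, C2, C6, C7 and C5. In it, the methyl-bearing C6 is bonded to C2, which now has a double bond to N1; the aryl-bearing C7 is bonded to C5, now a ring methylene.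

The geometries come from B3LYP-D3(BJ)/def2-SVP; the barriers, electronic energies in the gas phase, count from the complex of the two partners. 12.1 kcal/mol at B3LYP-D3(BJ)/def2-SVP, 13.3 kcal/mol at ωB97M-V/def2-TZVP: this step's barrier moves by +1.2 kcal/mol between the two. Eight of ten of the 42 steps of its class computed alike show a move between +0.4 kcal/mol and +1.8 kcal/mol, with a median of +1.2 kcal/mol: this step lies inside that span. For a next step computed alike expect the barrier at ωB97M-V/def2-TZVP within 0.8 kcal/mol of its barrier at B3LYP-D3(BJ)/def2-SVP plus the class's median: eight of ten or more of the counted steps lay inside. This step's own barriers, 12.1 kcal/mol at B3LYP-D3(BJ)/def2-SVP and 13.3 kcal/mol at ωB97M-V/def2-TZVP, differ by 1.2 kcal/mol; once the median is added the distance is 0.0 kcal/mol (the sum: 13.3 kcal/mol): within the allowance. The 42 steps counted include this step.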